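At the reactant end of the path, before any bond has started to change, the structures stand as drawn in `COC[C@@H]1C[N:5]([Si:9](C)(C)C)[C:3]1=[O:6]>>COC[C@@H]1C[N:5]=[C:3]1[O:6][Si:9](C)(C)C`. The step drawn here, read from left to right, is a 1,3-shift of a silyl group from nitrogen to oxygen.

The reactant is a four-membered lactam whose ring holds one nitrogen and three carbons, and it carries a trimethylsilyl group on the ring nitrogen. Going round the ring from the nitrogen N5, the next atom is C3, the carbonyl carbon, then comes a methine carbon, then a methylene carbon bonded to N5. N5 has three neighbours: C3, the ring methylene and Si9. C3 also has three neighbours: N5, the ring methine and O6, which is joined to it by a double bond. O6 has no other partner. Si9 bears three methyl groups, and these stay on it from one end of the step to the other. The ring methine next to C3 bears a hydrogen and a methoxymethyl side chain, and it is a stereocentre on both sides of the reaction. The ring methylene next to N5 bears two hydrogens. These two carbons take no part in any bond change.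

The changes run through the chain N5, C3, O6, with Si9 on the nitrogen end of that chain on the left of the reaction and on the oxygen end on the right. Si9-N5 breaks. Si9-O6 forms. N5-C3 rises to a double bond. C3-O6 drops to a single bond. One bond forms, one breaks, and two change their order. Silicon has four neighbours on both sides: three methyl carbons and one further atom, N5 on the left and O6 on the right. The product keeps the four-membered ring, now with a carbon-nitrogen double bond in it. In the product N5 has two neighbours, C3 and the ring methylene. C3 keeps the same three neighbours that it has in the reactant. O6 has two neighbours, C3 and Si9. Reactant and product are isomers, and both are neutral as drawn.

Counted from the minimum at the reactant end of the path, the energies are electronic, at B3LYP-D3(BJ)/def2-SVP in the gas phase; how far a bond has come is measured by the share made of its change in Wiberg bond order from end to end of the path. The step has a barrier of 38.9 kcal/mol and a reaction energy of +12.8 kcal/mol. At the saddle point Si9-O6 measures 2.08 Å (bond order 0.36) and Si9-N5 measures 2.15 Å (bond order 0.42). 50%: so far, on the mean, the two forming and breaking bonds have come at the saddle point; over 46 steps of the class, computed alike, the median is 51%, and the middle eight tenths run from 48% to 55%: this step lies inside that span. Cut in two at their median reaction energy, +9.2 kcal/mol, these steps part so: the less uphill half has its saddle points at a median of 49%, the other half at 53%: in this class the bonds have come less far at the saddle points of the less uphill steps; this step is of the more uphill half. The 87 classes computed alike, cut in three by their median reaction energies: in the most downhill third (-107.9 kcal/mol to -31.5 kcal/mol) the classes' saddle points lie at a median of 27%, in the middle third at 39%, in the third at the uphill end (-9.5 kcal/mol to +39.7 kcal/mol) at 51%; this step's class, at +9.2 kcal/mol, is of the last third; for related steps textbooks know this direction, the more downhill the earlier the saddle point, as the Hammond postulate. Eight of ten or more of the steps of this step's class keep within 4 points of its median; allow for as much on a next step of the class; less far the less uphill that next step is.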